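The step as drawn is `[CH2:4]=[N+:7]=[N-:3].C=CCN1C(=O)[CH:2]=[CH:9]C1=O>>C=CCN1C(=O)[C@@H:2]2[CH2:4][N:7]=[N:3][C@@H:9]2C1=O`, and the groups at its reacting atoms can be read from the left side: a carbonyl group stands next to each of the alkene carbons C2 and C9, and two hydrogens sit on the diazo carbon C4. As drawn, from left to right, this step is a 1,3-dipolar cycloaddition of a diazo compound to an alkene.

The smaller molecule on the left is diazomethane, a chain of three heavy atoms, C4, N7 and N3, with a formal positive charge on the central N7 and a formal negative charge on the terminal N3. The other molecule on the left is a maleimide: a five-membered ring made of one nitrogen, two carbonyl carbons and the alkene pair C2 and C9, with an allyl group on the ring nitrogen. The right side holds a single bicyclic molecule, in which a new five-membered ring, made of C2, C4, N7, N3 and C9, shares the bond between C2 and C9 with the maleimide ring. Two bonds form. C4-C2 forms between the diazo carbon and one alkene carbon, and N3-C9 forms between the terminal nitrogen and the other alkene carbon. No link between labelled atoms is lost outright. C4-N7 drops to a single bond, and C2-C9 drops to a single bond. The formal charges on N7 and N3 are gone on the right side.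

Both reaction energies are differences between the separate, relaxed molecules of the two sides, product side less reactant side; the class is one in which two molecules become one; a single level serves throughout, B3LYP-D3(BJ)/def2-SVP in the gas phase, for geometries and harmonic frequencies too. For this step the calculation gives a reaction energy of -34.9 kcal/mol in electronic energy and of -29.5 kcal/mol with zero-point energy: its correction is +5.4 kcal/mol. Zero-point energy is what vibrations hold even at absolute zero; where two molecules join, part of their translation and rotation turns into new vibrations, which add to the product side's zero-point energy. Whatever the class, over 22,029 computed steps in which two molecules become one, the largest with 28 non-hydrogen atoms, the median of the corrections is +4.5 kcal/mol and four in five fall between +3.4 kcal/mol and +5.6 kcal/mol; for a similar step of a class not counted here: add 4.5 kcal/mol to its electronic reaction energy; margin 1.1 kcal/mol. That margin comes from the classes counted, most of them cycloadditions, and holds less often outside them. Counting this class alone, 719 steps give a median correction of +4.9 kcal/mol, four in five between +4.1 kcal/mol and +5.6 kcal/mol; this step's own correction lies inside that range. On a further step of the class the estimate of the reaction energy with zero-point energy is its electronic reaction energy plus 4.9 kcal/mol, give or take 0.8 kcal/mol, as far as that range reaches from the median; such a margin covers the correction alone and says nothing of how accurate either reaction energy is. Here the rule by the count of molecules yields -30.4 kcal/mol and the calculation -29.5 kcal/mol: a gap of 0.9 kcal/mol, inside that rule's margin of 1.1 kcal/mol. The class's rule, worked likewise: -34.9 kcal/mol plus 4.9 kcal/mol gives -30.0 kcal/mol, 0.5 kcal/mol from the computed -29.5 kcal/mol, inside the class's margin of 0.8 kcal/mol; here the class's rule comes nearer.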